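Student: What actually changes when the aryl radical in this molecule meets its own allyl group?

Tutor: How far apart do the two joining carbons stand at the transition state? Begin with the drawing: `c1(ccc(-n2c(=O)oc(-c3c(OC[CH:6]=[CH2:5])[c:1]c(N)c(Cl)c3)n2)cc1)C(F)(F)F>>C(F)(c1ccc(-n2c(=O)oc(-c3cc(c([c:1]4[C@@H:6](COc43)[CH2:5])N)Cl)n2)cc1)(F)F`. The change drawn is an attack of an aryl radical on an allyl group that makes a five-membered ring.

Read the left side carefully. C1 is the ring carbon with the open valence. One neighbour of C1 carries the amino group, and the other carries the ether oxygen of the allyl group. That oxygen is tied through a methylene group to C6, the inner carbon of the double bond, and C5 is the outer carbon.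

Now read the right side. C6-C1 is a new bond, and nothing breaks. C5-C6 becomes a single bond, and C5 is a methylene end that carries the open valence and belongs to no ring.

Two questions of geometry arise. How long is the forming bond at the transition state, and what does the double bond look like in that structure? The transition state has a C6-C1 length of 2.35 Å at the saddle and C5-C6 at 1.34 Å at the saddle point. Beside these, the reactant has C5-C6 of length 1.32 Å in the path's first minimum. The product has a C6-C1 separation of 1.52 Å at the product end of the path and C5-C6 at 1.48 Å at the product end.

Now to the energies. For these, the measure is gas-phase electronic energy, from the path's first minimum. The neural network potential OrbMol v2 gave both geometries and energies.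

How high is the climb to that transition state? The computation finds a barrier of 3.2 kcal/mol. And where does the step finish? On the energy scale, it comes out with a reaction energy of -36.9 kcal/mol, from one end of the path to the other. The path started from one initial conformer. The potential was built to copy ωB97M-V in def2-TZVPD.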